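Start with what the forecaster could see: the two drawn structures, the list of bonds that change, and the question asked. What could it not see? Any number from the calculation. Here is the reaction with its labels: `[H]/N=[C:6](/C)[C:1](C)(C=O)[CH:4]=[CH2:2]>>[H]/N=[C:6](/C)[CH2:2]/[CH:4]=[C:1](\C)C=O`.

Read it off with me. C6 is the imine carbon, and it is attached to C1, a carbon that also bears a methyl group, a formyl group and the vinyl group made of C4 and C2. In the product C6 is attached to C2. So C6-C1 breaks and C2-C6 forms. The reacting atoms C1, C4, C2 and C6 make a ring of four atoms at the saddle point.

What did the forecaster make of this? The forecaster reasoned that a shift of this kind would be costly to begin with. It expected several features to bring the barrier down again. The forecaster thought that the character developing at C1 would be spread over the allyl unit and steadied by the neighbouring carbonyl group. It reasoned that the migrating carbon would be steadied by the nitrogen lone pair and the imine double bond. The forecaster argued that the product would be the more stable side, since it would have an aldehyde conjugated with the new double bond. For the geometry, the forecaster pictured C6 roughly equidistant from C1 and C2, and it expected both distances to be long. It guessed that C6 would be somewhat closer to C2 than to C1. The forecaster judged that such a geometry would be neither reactant-like nor product-like, so it expected a central transition state.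

Now the optimised structures. For reference, the starting material has C6-C1 at 1.56 Å at the reactant end of the path. How long is this bond at the saddle point? The calculation finds C6-C1 at 2.49 Å at the transition state. The forecast of 2.35 Å for C6-C1 was 0.14 Å too short, which counts as a hit. The other bond comes out as C2-C6 at 2.42 Å, against C2-C6 at 1.53 Å at the product end of the path. On this distance, the blind forecast of 2.25 Å for C2-C6 at the transition state was 0.17 Å too short.

How far have the two bonds come? A word on terms before we answer: by bond order is meant the Wiberg bond order in the IAO basis, by charge the IAO charge, at B3LYP-D3(BJ)/def2-SVP. By that count C6-C1 has made 88% of its change in bond order at the transition state, while C2-C6 has made 19% of its change in bond order. And on average the two forming and breaking bonds stand at 53% of their change in bond order. As for where the saddle point lies, the blind forecast that the transition state would be central holds: the saddle point is central.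

That leaves the energy, and you need the convention for it: what follows is electronic energy at ωB97M-V/def2-TZVP on geometries from B3LYP-D3(BJ)/def2-SVP in the gas phase wherever nothing else is named, with each barrier counted from the minimum at the reactant end of the path. How high is the climb? The computed path has a barrier in electronic energy above the minimum at the reactant end of the path at ωB97M-V/def2-TZVP//B3LYP-D3(BJ)/def2-SVP in the gas phase that comes to 63.5 kcal/mol. Set against this number, the blind forecast of 37.0 kcal/mol for the barrier in electronic energy above the minimum at the reactant end of the path at ωB97M-V/def2-TZVP//B3LYP-D3(BJ)/def2-SVP in the gas phase was 26.5 kcal/mol too low.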